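Notes to self. Two new bonds in `[CH:4]#[N+:3][NH-:8].C[C:9](c1ncco1)=[O:2]>>C[C@:9]1(c2ncco2)[NH:8][N:3]=[CH:4][O:2]1`: C4-O2 and N8-C9. No bond vanishes as drawn, yet others change: C4-N3 is drawn triple on the left and double on the right, and O2-C9 drops to a single bond. As drawn, from left to right, this step is a 1,3-dipolar cycloaddition of a nitrile imine to a carbonyl group. Partner A is `[CH:4]#[N+:3][NH-:8]`, which bears N3, C4 and N8, and partner B is `C[C:9](=[O:2])c1ncco1`, which bears O2 and C9.

Now the substituents at the reacting atoms. C4 and N8 each carry one hydrogen. C9 carries a methyl group and a five-membered ring holding oxygen and nitrogen, attached through the carbon between those two atoms. In the product, C9, N8, N3, C4 and O2 make up a new five-membered ring.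

Open questions: how long are the two new bonds at the saddle point, how far has each come, and does one run ahead of the other? In the calculation, the reacting atoms form a ring of five atoms there, with lengths of 1.99 Å for C4-O2 and 2.25 Å for N8-C9 at the transition state. By bond order is meant the Wiberg bond order in the IAO basis, by charge the IAO charge, at B3LYP-D3(BJ)/def2-SVP. How far has each new bond come? C4-O2 stands at 29% of its change in bond order at the transition state, and N8-C9 stands at 27% of its change in bond order. C4-O2 and N8-C9 are about equally far along at the transition state. The three bonds already present stand at a C4-N3 bond order of 2.15 at the transition state, an O2-C9 bond order of 1.54 and an N3-N8 bond order of 1.39. Where does this point lie between the two ends? The saddle point is early, and along the path the bonds change in one stage.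

Does charge shift at the two carbon ends of the new bonds? One carbon runs from a charge of -0.20 e on C4 at the reactant end of the path to a charge of 0.00 e on C4 at the transition state. The other runs from a charge of 0.37 e on C9 at the reactant end of the path to a charge of 0.32 e on C9 at the transition state.

Next, the energies. What follows is free energy (harmonic, 1 atm) at ωB97M-V/def2-TZVP on geometries from B3LYP-D3(BJ)/def2-SVP in the gas phase wherever nothing else is named, with each barrier counted from the complex of the two partners. What does it cost to bend each partner into shape? The electronic distortion energy of partner B at B3LYP-D3(BJ)/def2-SVP in the gas phase, 5.2 kcal/mol, is smaller than that of partner A, 17.9 kcal/mol. The 17.9 kcal/mol of electronic energy to distort partner A, the 5.2 kcal/mol of electronic energy to distort partner B and the electronic interaction energy of -17.3 kcal/mol between them add up to the barrier of 5.8 kcal/mol in electronic energy above the separated molecules at B3LYP-D3(BJ)/def2-SVP in the gas phase.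

How high is the step itself? The calculation gives a barrier in free energy (harmonic, 1 atm) above the complex of the two partners at ωB97M-V/def2-TZVP//B3LYP-D3(BJ)/def2-SVP in the gas phase that comes to 16.6 kcal/mol. And where does it end? The step closes with a -39.5 kcal/mol reaction energy in free energy (harmonic, 1 atm) between the minima at the two ends of the path at ωB97M-V/def2-TZVP//B3LYP-D3(BJ)/def2-SVP in the gas phase.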